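In `C[Si](C)(C)O[CH2:2][CH2:6][Se@@:7](C)=[O:5]>>C[Se:7][OH:5].C[Si](C)(C)O[CH:2]=[CH2:6]`, the reacting atoms on the left form a chain: C2 carries H2, another hydrogen and the oxygen of a trimethylsilyloxy group; C6 is a methylene carbon joined to C2; and Se7 stands on C6, with a methyl group and a doubly bonded oxygen, O5, as its other partners. As drawn, from left to right, this step is a selenoxide syn elimination. The left side is the single molecule `C[Se@@:7](=[O:5])[CH2:6][CH2:2]O[Si](C)(C)C`, and the right side holds two molecules, `C[Se:7][OH:5]` and `[CH2:6]=[CH:2]O[Si](C)(C)C`. The smaller product, `C[Se:7][OH:5]`, has Se7 bonded to a methyl group and by a single bond to O5, and O5 carries the former H2, which gives a hydroxyl group on selenium. The other product, `[CH2:6]=[CH:2]O[Si](C)(C)C`, is an alkene with a trimethylsilyloxy group and one hydrogen on C2, and C6 is its methylene end. H2 passes from C2 to O5: H2-O5 is the new bond and H2-C2 is gone. C6-Se7 breaks, which parts the selenium fragment from the carbon chain. C2-C6, drawn single on the left, rises to a double bond. Se7 is drawn as a stereocentre in the reactant and bears no such mark in the product.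
One set of geometries, optimised at B3LYP-D3(BJ)/def2-SVP, serves both levels; reaction energies are differences between the separate, relaxed molecules of the two sides; the comparison is of electronic energies in the gas phase. This step's reaction energy is 1.1 kcal/mol at M06-2X/def2-TZVP and 1.3 kcal/mol at ωB97M-V/def2-TZVP, a shift of +0.2 kcal/mol. For this class (99 counted steps), the median shift is +1.0 kcal/mol and eight of ten fall between +0.6 kcal/mol and +1.4 kcal/mol; among those counted, this step lies under that span. With a further step of this class in hand, add 1.0 kcal/mol to its reaction energy at M06-2X/def2-TZVP to estimate the one at ωB97M-V/def2-TZVP; the margin is 0.4 kcal/mol (how far the span above reaches from its median); the margin is on the shift between the two levels alone, not on how accurate either level is. Applied to this step, the rule turns 1.1 kcal/mol into 2.1 kcal/mol (plus 1.0 kcal/mol), where ωB97M-V/def2-TZVP gives 1.3 kcal/mol; the difference, 0.8 kcal/mol, is outside the margin.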